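Notes to self on the hydroxyl shift in `C/C(N)=N\[C@@H](N)O`. Start with what the drawing shows, using the labelled form `C/[C:2](N)=[N:8]\[C@@H:9](N)[OH:7]`. C2 carries a methyl group and an amino group and is double-bonded to N8. N8 is singly bonded to C9. C9 carries a hydrogen, an amino group and the hydroxyl oxygen O7. So the skeleton is a three-atom chain, C2, N8, C9, with an amino group at each carbon end and the hydroxyl group sitting on C9.

The product is `C[C@@:2](N)(/[N:8]=[CH:9]\N)[OH:7]`. Here O7 sits on C2, which now holds four substituents: methyl, amino, hydroxyl and N8. C9 keeps its hydrogen and its amino group and is double-bonded to N8. Reading the two drawings against each other gives the list of changes. C2-O7 forms. C9-O7 breaks. C2-N8 drops to a single bond. C9-N8 rises to a double bond. The hydroxyl group keeps its hydrogen throughout; it travels as a whole from one carbon end to the other, and the double bond swaps sides across N8.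

At the saddle point the reacting atoms C2, N8, C9 and O7 form a ring of four atoms, with O7 bridging the two carbons while N8 holds them from the other side.

Questions to keep open while going through the numbers. How high is the climb to that four-membered arrangement? How does the number differ from one level to the next, when the geometries stay those of the first optimisation? Where does the product end lie against the reactant end?

Convention for these notes: unless something else is named, an energy here is an electronic energy at B3LYP-D3(BJ)/def2-SVP in the gas phase, and a barrier is counted from the minimum at the reactant end of the path.

With the geometry's own level, the saddle point stands at a barrier of 49.2 kcal/mol in electronic energy above the minimum at the reactant end of the path at B3LYP-D3(BJ)/def2-SVP in the gas phase. The two ends of the path are separated by a reaction energy of -4.1 kcal/mol in electronic energy between the minima at the two ends of the path at B3LYP-D3(BJ)/def2-SVP in the gas phase.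

Next, single points on those same optimised structures, one level after another. The first of them yields a barrier of 55.4 kcal/mol in electronic energy above the minimum at the reactant end of the path at M06-2X/def2-TZVP//B3LYP-D3(BJ)/def2-SVP in the gas phase. As for the shift, going from B3LYP-D3(BJ)/def2-SVP to M06-2X/def2-TZVP//B3LYP-D3(BJ)/def2-SVP, in electronic energy in the gas phase, raises the barrier, counted from the minimum at the reactant end of the path, by 6.2 kcal/mol. For the two end minima this level has a reaction energy of -3.4 kcal/mol in electronic energy between the minima at the two ends of the path at M06-2X/def2-TZVP//B3LYP-D3(BJ)/def2-SVP in the gas phase.

The other single-point level assigns the step a barrier of 51.6 kcal/mol in electronic energy above the minimum at the reactant end of the path at ωB97M-V/def2-TZVP//B3LYP-D3(BJ)/def2-SVP in the gas phase. Against the starting level, going from B3LYP-D3(BJ)/def2-SVP to ωB97M-V/def2-TZVP//B3LYP-D3(BJ)/def2-SVP, in electronic energy in the gas phase, raises the barrier, counted from the minimum at the reactant end of the path, by 2.4 kcal/mol. The end-to-end difference there is a reaction energy of -3.6 kcal/mol in electronic energy between the minima at the two ends of the path at ωB97M-V/def2-TZVP//B3LYP-D3(BJ)/def2-SVP in the gas phase.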